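The reaction as drawn, `COC(OC)[C:9](=[O:4])[N-:3][N+:7]#[C:5]c1ccccc1>>COC(OC)[c:9]1[o:4][c:5](-c2ccccc2)[n:7][n:3]1`, carries two groups at its reacting atoms: a dimethoxymethyl group on C9 and a phenyl group on C5. The dimethoxymethyl group is joined to C9 through a carbon that holds two methoxy groups and one hydrogen. The phenyl group is joined to C5 through one of its ring carbons. In the reactant, C9 is a carbonyl carbon, with a double bond to O4 and a single bond to N3. N3 bears a formal negative charge and is joined to N7, which bears a formal positive charge. N7 is triply bonded to C5. The five reacting atoms thus make an open chain, running O4, C9, N3, N7, C5, with O4 at one end and C5 at the other. Neither nitrogen atom carries a substituent. O4 has C9 as its only neighbour, and C5 has N7 and the phenyl group as its two neighbours. The product has a five-membered ring and carries no formal charge. As drawn, from left to right, this step is a ring closure of an N-acyl nitrile imine to a 1,3,4-oxadiazole.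

One new bond forms in this step: C5-O4 joins the two ends of the chain, so the ring closes. Three bonds already present change as drawn. N3-C9 rises to a double bond. C9-O4 drops to a single bond. C5-N7 goes from a triple bond to a double bond. The two nitrogen atoms stay joined by a single bond as drawn, and reactant and product are isomers. Both groups stay on their atoms, so the dimethoxymethyl group stands on C9 and the phenyl group on C5 in the product as well. These are the two carbon atoms of the ring, and O4 lies between them. On the other side of the ring, N3 is bonded to C9 and N7 to C5, and the two nitrogen atoms complete the ring as neighbours of each other.

Energies are electronic, at B3LYP-D3(BJ)/def2-SVP in the gas phase, counted from the minimum at the reactant end of the path; how far a bond has come means the share made of its change in Wiberg bond order between the path's two ends. 5.7 kcal/mol is the barrier, -32.0 kcal/mol the reaction energy. At the saddle point C5-O4 measures 2.33 Å (bond order 0.21). At the saddle point the forming bond has come 15% of its way; its class, 44 steps computed alike, has a median of 16%, with eight of ten from 16% to 17%: this step lies at the lower edge of that span, within a point of its end. These steps split at their median reaction energy, -31.9 kcal/mol: the more downhill half has its saddle points at a median of 16%, the other half at 17%: within a point of each other: in this class the two halves do not part; this step is of the more downhill half. Its class beside two others computed alike, in the order of their median reaction energies; each gives that median and the median of how far the bonds have come at the saddle points: this step's own class, 44 steps: -31.9 kcal/mol, 16%; 616 steps of the kind a hetero-Diels-Alder reaction of a diene with a heterodienophile: -15.4 kcal/mol, 43%; 697 steps of the kind an electrocyclic ring opening of a cyclobutenone to a vinylketene: -1.1 kcal/mol, 59%. Eight of ten or more of the steps of this step's class keep within one point of its median; allow for as much on a next step of the class. This step's reaction energy is better taken from ωB97M-V/def2-TZVP, which on the same geometries gives -41.3 kcal/mol. At ωB97M-V/def2-TZVP the median reaction energy for this step's class would be about -41 kcal/mol in place of -31.9 kcal/mol.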